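Take `O=[C:3]=[CH:9]Cl.CC(C)[C:4](C)=[C:1]=O>>CC(C)[C@@:4]1(C)[C:3](=O)[C@@H:9](Cl)[C:1]1=O`: the new bonds to make are C9-C1 and C3-C4, C9-C3 drops to a single bond, and C4-C1 drops to a single bond. As drawn, from left to right, this step is a [2+2] cycloaddition of two ketenes to a cyclobutane-1,3-dione.

What are the two molecules? On the left you have `O=[C:3]=[CH:9]Cl`, chloroketene, a chain of oxygen, C3 and C9. C3 is the central carbon of this ketene: it carries the oxygen by a double bond and is joined to C9 by a double bond as well. C9 is the end carbon, and it carries one hydrogen and the chlorine. Across the plus sign stands `C[C:4](=[C:1]=O)C(C)C`, the other ketene, a chain of oxygen, C1 and C4. Here C1 is the central carbon and C4 the end carbon. C4 carries no hydrogen: you find a methyl group and an isopropyl group on it.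

Which atom of one molecule meets which atom of the other? Read the labels. C9, the end carbon of chloroketene, bonds to C1, the central carbon of the other ketene. C3, the central carbon of chloroketene, bonds to C4, the end carbon of the other ketene.

What is new in the product, `CC(C)[C@:4]1(C)[C:1](=O)[C@H:9](Cl)[C:3]1=O`? A ring of four carbons, running C4, C3, C9, C1 and back to C4. C3 and C1 each keep their oxygen as a carbonyl group and stand opposite each other in the ring. C9 now bears its hydrogen and chlorine as a stereocentre, and C4 bears its methyl and isopropyl groups as a second one, each with its configuration drawn.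

Counted from the separated molecules: electronic energies, gas phase, geometries from B3LYP-D3(BJ)/def2-SVP throughout. This step's barrier reads 17.5 kcal/mol at B3LYP-D3(BJ)/def2-SVP and 19.9 kcal/mol at B3LYP-D3(BJ)/def2-TZVP, a move by +2.4 kcal/mol. In its class, 99 steps computed alike, the same change comes to +3.0 kcal/mol in the median and to between +1.7 kcal/mol and +4.0 kcal/mol in eight of ten: this step lies inside that span. A next step of this class computed alike: its barrier at B3LYP-D3(BJ)/def2-SVP plus the class's median, give or take 1.3 kcal/mol, is what to expect at B3LYP-D3(BJ)/def2-TZVP: it held in eight of ten or more of these steps. For this step the sum is 20.5 kcal/mol and the barrier at B3LYP-D3(BJ)/def2-TZVP 19.9 kcal/mol: 0.6 kcal/mol apart, within the allowance; taken as it is, the barrier at B3LYP-D3(BJ)/def2-SVP misses that at B3LYP-D3(BJ)/def2-TZVP by 2.4 kcal/mol; this step is one of the 99 steps counted.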